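What has to be known before anything is said about this rearrangement? To begin with, what the molecule looks like at the reactant end of the path. The reactant is `N[O:5][c:2]1[cH:7][c:6]1=O`. It holds a ring of three carbon atoms: C2, C7 and C6. C2 carries the oxygen O5, which in turn carries an amino group. C7 carries a hydrogen. C6 carries the carbonyl oxygen.

The product is `N[O:5][C:6](=O)[C:2]#[CH:7]`, an open chain. Reading one structure against the other gives the list of changes. C6-C7 breaks, so the ring opens. O5-C2 breaks, and C6-O5 forms, so O5 leaves one ring carbon and ends on the carbonyl carbon. C2 stays joined to C6 throughout, and C2-C7 is drawn as a triple bond in the product. The reacting atoms C2, O5, C6 and C7 make up a ring of four atoms at the transition state.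

The drawings leave several things open. Does the ring open while the oxygen moves, or is there a sequence? Where on the path does the transition state lie? How high is the climb? Is there a resting place on the way?

Any talk of how far a bond has come needs a yardstick, and here charges are IAO charges and bond orders are Wiberg bond orders in the IAO basis. Any talk of height needs a convention as well: unless something else is named, an energy here is an electronic energy at B3LYP-D3(BJ)/def2-SVP in the gas phase, and a barrier is counted from the minimum at the reactant end of the path.

The sequence is the question to take up now, starting with the ring bond and the new bond to oxygen. The calculation gives a clear result: along the path C6-C7 changes before C6-O5. The same question can be put for the ring bond and the old bond to oxygen, and along the path C6-C7 changes before O5-C2.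

What does the molecule look like around the middle of the stretch? The things to check there are the distance between C6 and C7, the hold of O5 on C2, and the gap from O5 to C6. According to the calculation, at 51% of the stretch of the path in which the bonds change the electronic energy at B3LYP-D3(BJ)/def2-SVP in the gas phase is 40.0 kcal/mol above the minimum at the reactant end of the path, with C6-O5 at 2.19 Å (bond order 0.12), O5-C2 at 1.42 Å (0.86), C6-C7 at 2.41 Å (0.16).

Where, then, is the top? In the calculation, the transition state lies at 70% of the stretch of the path in which the bonds change. Is there a minimum somewhere on the way to it? On this, the path runs in two stages through a single transition state, with no minimum between them.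

How high is that top? The path's own level yields a barrier of 50.7 kcal/mol in electronic energy above the minimum at the reactant end of the path at B3LYP-D3(BJ)/def2-SVP in the gas phase. A second level on the same geometries yields a barrier of 52.1 kcal/mol in electronic energy above the minimum at the reactant end of the path at ωB97M-V/def2-TZVP//B3LYP-D3(BJ)/def2-SVP in the gas phase.

One check remains, at the product end of the stretch. What to look at there is whether O5 has arrived at C6, how far it stands from C2, and where the energy has come to. The calculation gives the answer: at 99% of the stretch of the path in which the bonds change the electronic energy at B3LYP-D3(BJ)/def2-SVP in the gas phase is 1.2 kcal/mol above the minimum at the reactant end of the path, with C6-O5 at 1.42 Å (bond order 0.91), O5-C2 at 2.21 Å (0.04), C6-C7 at 2.63 Å (0.03).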